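The bonds to make and the bonds to break can be read straight off the drawing: `O=[C:2]=[CH:6]F.COc1ccccc1[CH:9]=[O:5]>>COc1ccccc1[C@H:9]1[C@H:6](F)[C:2](=O)[O:5]1`. As drawn, from left to right, this step is a [2+2] cycloaddition of a ketene with a carbonyl compound to a beta-lactone.

Two bonds have to be made, C6-C9 and C2-O5, and both are new on the product side. C6-C2 drops to a single bond, and C9-O5 drops to a single bond. Each of these two atom pairs stays joined in the product, and what is gone is the second bond between the atoms of each pair.

On the left stands fluoroketene, `O=[C:2]=[CH:6]F`. C2 is its middle carbon, double-bonded to oxygen and to C6, and C6 carries one fluorine and one hydrogen. Its partner is ortho-methoxybenzaldehyde, `COc1ccccc1[CH:9]=[O:5]`. C9 is the aldehyde carbon, carrying one hydrogen and the benzene ring, and O5 is the aldehyde oxygen. The methoxy group stands on the ring carbon next to the one bearing C9.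

On the right stands a single molecule, `COc1ccccc1[C@@H:9]1[O:5][C:2](=O)[C@H:6]1F`, a lactone with a four-membered ring. C2 is now the lactone carbonyl carbon, and O5 is the ring oxygen of the ester. The drawing fixes the configuration at C6 and at C9, the two stereocentres of the product.

One set of geometries, optimised at B3LYP-D3(BJ)/def2-SVP, serves both levels; the comparison is of electronic energies in the gas phase; by reaction energy is meant the difference between the separate, relaxed molecules of the two sides. At B3LYP/def2-SVP this step's reaction energy is -36.8 kcal/mol; at B3LYP-D3(BJ)/def2-SVP it is -41.5 kcal/mol: the reaction energy shifts by -4.7 kcal/mol. Among the 383 steps counted for this class, the median shift is -5.6 kcal/mol and eight of ten fall between -7.2 kcal/mol and -4.3 kcal/mol; this step is among those counted and lies inside that span. For a further step in this class, take 5.6 kcal/mol off its reaction energy at B3LYP/def2-SVP to estimate the one at B3LYP-D3(BJ)/def2-SVP; 1.6 kcal/mol is the margin, as far as that span reaches from the median; the margin tells how well the one level can stand in for the other in this class, not how accurate either is. On this step: -36.8 kcal/mol less 5.6 kcal/mol gives -42.4 kcal/mol; the calculation at B3LYP-D3(BJ)/def2-SVP has -41.5 kcal/mol; the two values lie 0.9 kcal/mol apart, inside the margin.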